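What barrier does this rearrangement of an amidine have, and how far does the figure depend on the kind of calculation?

Begin with the groups on the reacting atoms, as drawn in `[H]/[N:1]=[CH:8]/[N:7](O)[CH3:2]>>O/[N:7]=[CH:8]/[NH:1][CH3:2]`: N7 carries a hydroxyl group and the methyl carbon C2, and a single bond joins it to C8, the carbon that bears one hydrogen; on the other side of C8 stands N1, double-bonded to C8 and carrying one hydrogen of its own. The steps classed with this one are steps that start from one molecule, taken from two public data sets and computed anew; they share one pattern of bonds with it: a carbon-nitrogen bond forms, a carbon-nitrogen bond breaks, a carbon-nitrogen single bond becomes a double bond and a carbon-nitrogen double bond becomes a single bond. Of a structure only the changing bonds, and which of them have an atom in common, decide on membership; 9 non-hydrogen atoms is the largest member's size.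

The reactant is a neutral amidine with a hydroxyl group on its singly bonded nitrogen, and C2 is a methyl carbon held by N7 alone. In this step C2 changes partner: C2-N7 breaks and C2-N1 forms, and the methyl group passes from one nitrogen to the other across C8. In the same step N7-C8 rises to a double bond and C8-N1 drops to a single bond. At the saddle point the four reacting atoms C2, N1, C8 and N7 form a ring. The product is an amidoxime: N1 now bears the methyl group as well as its hydrogen, and N7 bears the hydroxyl group alone on its new double bond to C8.

Barriers from the minimum at the reactant end of the path, in electronic energy, in the gas phase, on geometries optimised at B3LYP-D3(BJ)/def2-SVP. 72.1 kcal/mol at B3LYP-D3(BJ)/def2-SVP, 75.6 kcal/mol at ωB97M-V/def2-TZVP: this step's barrier moves by +3.5 kcal/mol between the two. Of its class 83 steps are computed alike: for them that move has a median of -0.6 kcal/mol, and eight of ten lie between -2.2 kcal/mol and +4.5 kcal/mol: this step lies inside that span. The class moves by -0.6 kcal/mol in the median, by less than its allowance; on a single step the median may help or not; for a next step of this class computed alike, add the class's median to its barrier at B3LYP-D3(BJ)/def2-SVP and allow 5.1 kcal/mol either way for the barrier at ωB97M-V/def2-TZVP: of the steps counted, eight of ten or more bear that out. 3.5 kcal/mol is this step's miss with nothing added, 4.1 kcal/mol its miss with the median added (72.1 kcal/mol gives 71.5 kcal/mol, against 75.6 kcal/mol at ωB97M-V/def2-TZVP); the second is within the allowance; for this one step adding the median widens the miss. This step is itself among the 83 steps counted.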